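On seeing `C[CH2:8][C@H:3](CCC#N)[N+:1](C)(C)[O-:9]>>C/[CH:8]=[CH:3]\CCC#N.C[N:1](C)[OH:9]`, the forecaster reasoned that the oxygen on N1 would reach back over the carbon framework to take the hydrogen on C8. The step drawn here, read from left to right, is a Cope elimination.

What does the drawing itself fix? N1 carries a formal positive charge, two methyl groups and O9, and O9 bears the formal negative charge. C3 holds N1 and a chain of two methylene groups ending in the cyano group. C8, next to it, carries a methyl group and H8. In this one step H8-O9 forms, H8-C8 breaks and C3-N1 breaks, and C8-C3 rises to a double bond.

What should all that cost? The forecaster pictured N1, O9, H8, C8 and C3 as one cyclic array. It reasoned that O9 would be a strong internal base. It argued that the neutral product on the oxygen side would relieve the charge separation of the reactant, and that this should hold the barrier down. The cis alkene would demand that the methyl group on C8 and the chain on C3 eclipse each other, and that eclipsing should add to the barrier. The forecaster judged the cyano group too remote from C3 to help or hurt much. And where should H8 stand at the top of the path? The forecaster expected it roughly midway between C8 and O9. It inferred that H8-C8 would be stretched and H8-O9 partly formed, and that the transition state would be central.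

The claims can be checked one at a time, beginning with the geometry. How far has the hydrogen moved from C8? The optimised reactant has an H8-C8 distance of 1.10 Å at the reactant end of the path. Next comes an H8-C8 distance of 1.28 Å at the transition state. The forecast of 1.32 Å for H8-C8 was 0.04 Å too long, which counts as a hit.

What of the contact on the oxygen side? The optimised saddle point has an H8-O9 distance of 1.32 Å. The forecast of 1.28 Å for H8-O9 was 0.04 Å too short, which counts as a hit. The path ends with an H8-O9 distance of 0.97 Å at the product end of the path.

The third bond still has to be examined. It starts from a C3-N1 distance of 1.57 Å at the reactant end of the path, and then comes a C3-N1 distance of 2.17 Å at the transition state.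

How much bonding survives in these stretched contacts? To answer that, a definition is needed: the charges are IAO charges and the bond orders are of Wiberg's kind, in the IAO basis, at B3LYP-D3(BJ)/def2-SVP. The calculation has H8-O9 with a bond order of 0.37 at the transition state. The bond order of C3-N1 at the transition state, 0.38, is smaller than that of H8-C8, 0.52. The new double bond is represented by C8-C3 with a bond order of 1.31 at the transition state.

How far has each bond come, measured from end to end? H8-O9 has made 43% of its change in bond order, and H8-C8 has made 45% of its change in bond order. C3-N1 has made 57% of its change in bond order. The three forming and breaking bonds have made 48% of their change in bond order on average, with a synchronicity of 0.91 at the transition state. The blind forecast that the transition state would be central holds: the transition state is central.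

Is there any intermediate to worry about? The path has a single stage. As for the hydrogen in transit, H8-C8 and H8-O9 are about equally far along at the transition state, and along the path H8-C8 and H8-O9 change together.

Has charge shifted on the atoms around the ring? O9 goes from -0.71 e on O9 at the reactant end of the path to -0.49 e on O9 at the transition state. N1 goes from 0.27 e on N1 at the reactant end of the path to 0.11 e on N1 at the transition state.

Only the energies remain, and their terms must be stated before any value can mean anything: the level is ωB97M-V/def2-TZVP//B3LYP-D3(BJ)/def2-SVP in the gas phase, the energies are given in free energy (harmonic, 1 M) and a barrier is counted from the minimum at the reactant end of the path, unless something else is named. Where does the far end of the path lie against the start? The computed answer is a reaction energy of -13.9 kcal/mol between the minima at the two ends of the path, in free energy (harmonic, 1 M) at ωB97M-V/def2-TZVP//B3LYP-D3(BJ)/def2-SVP in the gas phase.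

How high is the pass, and does the answer depend on the method chosen? With the saddle point and the minima on both sides kept as optimised at B3LYP-D3(BJ)/def2-SVP, the barrier in free energy (harmonic, 1 M) above the minimum at the reactant end of the path in the gas phase comes to 7.9 kcal/mol at B3LYP-D3(BJ)/def2-SVP, 11.5 kcal/mol at B3LYP-D3(BJ)/6-31G(d), 18.9 kcal/mol at M06-2X/6-311+G(d,p), 16.8 kcal/mol at ωB97X-D/6-311+G(d,p) and 18.1 kcal/mol at ωB97M-V/def2-TZVP. The blind forecast of 29.0 kcal/mol for the barrier in free energy (harmonic, 1 M) above the minimum at the reactant end of the path at ωB97M-V/def2-TZVP//B3LYP-D3(BJ)/def2-SVP in the gas phase was 10.9 kcal/mol too high.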